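The starting material `Nc1c[nH:5][c:2]([NH2:6])c1` is a five-membered ring with one ring nitrogen, N5, which already carries a hydrogen. Next to N5 sits the ring carbon C2, and C2 bears an amino group whose nitrogen is N6. A second amino group hangs on the ring two carbons along and takes no part in the bond changes. The labelled picture is `Nc1c[c:2]([NH2:6])[nH:5]c1`.

In the product `[NH:6]=[C:2]1C=C(N)[CH-][NH2+:5]1` one hydrogen of that amino group, H6, has moved over to the ring nitrogen. N6-H6 breaks and N5-H6 forms. N6 is left with one hydrogen, and N6-C2 rises to a double bond, so the amino group has become an imine outside the ring. N5 now holds two hydrogens and is drawn with a positive charge, while the ring carbon on its other side is drawn with a negative charge. The product is thus written with separated formal charges.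

H6 travels from N6 to N5, and these two nitrogens are both attached to C2. At the saddle point the reacting atoms H6, N6, C2 and N5 form a ring of four atoms. The saddle point and the minima on both sides of it were optimised at B3LYP-D3(BJ)/def2-SVP; the other levels re-evaluate the energy on those structures.

How high is the climb for this hydrogen shift? How does the number move when the dispersion term is left out, and when functional and basis set are both changed?

A word on conventions comes in here: energies are given in electronic energy at B3LYP-D3(BJ)/def2-SVP in the gas phase, unless something else is named, and a barrier is counted from the minimum at the reactant end of the path.

For the barrier, the calculation gives the following answer: with the saddle point and the minima on both sides kept as optimised at B3LYP-D3(BJ)/def2-SVP, the barrier in electronic energy above the minimum at the reactant end of the path in the gas phase comes to 69.2 kcal/mol at B3LYP/def2-SVP, 70.0 kcal/mol at ωB97M-V/def2-TZVP and 68.6 kcal/mol at B3LYP-D3(BJ)/def2-SVP.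

The energy difference between the two ends of the path is the next thing to look at. Without the dispersion term the calculation gives a reaction energy of 40.7 kcal/mol in electronic energy between the minima at the two ends of the path at B3LYP/def2-SVP//B3LYP-D3(BJ)/def2-SVP in the gas phase. The geometry's own level gives a reaction energy of 39.9 kcal/mol in electronic energy between the minima at the two ends of the path at B3LYP-D3(BJ)/def2-SVP in the gas phase. The third level gives a reaction energy of 39.6 kcal/mol in electronic energy between the minima at the two ends of the path at ωB97M-V/def2-TZVP//B3LYP-D3(BJ)/def2-SVP in the gas phase.

Now to the shifts in the barrier. As for the dispersion term, at B3LYP-D3(BJ)/def2-SVP, in electronic energy, the D3(BJ) dispersion term moves the barrier, counted from the minimum at the reactant end of the path, by 0.6 kcal/mol, which counts as about the same. As for the change of functional and basis set, going from B3LYP-D3(BJ)/def2-SVP to ωB97M-V/def2-TZVP//B3LYP-D3(BJ)/def2-SVP, in electronic energy in the gas phase, raises the barrier, counted from the minimum at the reactant end of the path, by 1.4 kcal/mol.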